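A: How much does the barrier of this one step depend on the level of theory?

B: Let us begin with the structures as drawn: `CC(=O)[N-:2][N+:5](C)=[CH2:7].FC(F)[C:3]#[CH:9]>>CC(=O)[N:2]1[N:5](C)[CH2:7][C:3](C(F)F)=[CH:9]1`. On the left, N2 carries an acetyl group and a formal negative charge, and it is bonded to N5. N5 carries a methyl group and a formal positive charge, and a double bond joins it to the methylene carbon C7. In the alkyne, C3 bears the difluoromethyl group and C9 bears only a hydrogen. Two bonds form, C7-C3 and N2-C9, and a five-membered ring closes through N2, N5, C7, C3 and C9. C7-N5 drops to a single bond, and C3-C9, a triple bond on the left, is a double bond in the ring on the right. As drawn, from left to right, this step is a 1,3-dipolar cycloaddition of an azomethine imine to an alkyne.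

The saddle point of this step and the minima on both sides were optimised at B3LYP-D3(BJ)/def2-SVP, and every other level here is a single point on those geometries. Two questions stand open. What does going to each of the other levels do to the barrier? And what is the barrier at each level? Unless something else is named, barriers are counted from the separated molecules and given in electronic energy, in the gas phase, at B3LYP-D3(BJ)/def2-SVP.

Take the shifts one level at a time. To begin with, from B3LYP-D3(BJ)/def2-SVP to B3LYP/6-31G(d)//B3LYP-D3(BJ)/def2-SVP the barrier, counted from the separated molecules, rises by 7.1 kcal/mol; both barriers are in electronic energy in the gas phase. Next, from B3LYP-D3(BJ)/def2-SVP to M06-2X/def2-TZVP//B3LYP-D3(BJ)/def2-SVP the barrier, counted from the separated molecules, rises by 5.5 kcal/mol; both barriers are in electronic energy in the gas phase. The third case reads differently in its number: from B3LYP-D3(BJ)/def2-SVP to PBE0-D3(BJ)/def2-TZVP//B3LYP-D3(BJ)/def2-SVP the barrier, counted from the separated molecules, rises by 2.4 kcal/mol; both barriers are in electronic energy in the gas phase. For the last of the four, from B3LYP-D3(BJ)/def2-SVP to ωB97X-D/def2-TZVP//B3LYP-D3(BJ)/def2-SVP the barrier, counted from the separated molecules, rises by 6.2 kcal/mol; both barriers are in electronic energy in the gas phase.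

Now the barriers themselves, in the same order of levels. Keeping the structures of the saddle point and of the minima on both sides as B3LYP-D3(BJ)/def2-SVP gave them, the barrier in electronic energy above the separated molecules in the gas phase is 3.8 kcal/mol at B3LYP-D3(BJ)/def2-SVP, 10.9 kcal/mol at B3LYP/6-31G(d), 9.3 kcal/mol at M06-2X/def2-TZVP, 6.2 kcal/mol at PBE0-D3(BJ)/def2-TZVP and 10.0 kcal/mol at ωB97X-D/def2-TZVP.

What about the energy of the whole step, from the reactants to the product? The geometry's own level gives a -71.5 kcal/mol reaction energy between the separate, relaxed molecules of the two sides, in electronic energy at B3LYP-D3(BJ)/def2-SVP in the gas phase. The same structures yield a -63.9 kcal/mol reaction energy between the separate, relaxed molecules of the two sides, in electronic energy at B3LYP/6-31G(d)//B3LYP-D3(BJ)/def2-SVP in the gas phase. Next comes a -67.2 kcal/mol reaction energy between the separate, relaxed molecules of the two sides, in electronic energy at M06-2X/def2-TZVP//B3LYP-D3(BJ)/def2-SVP in the gas phase. After that stands a -73.8 kcal/mol reaction energy between the separate, relaxed molecules of the two sides, in electronic energy at PBE0-D3(BJ)/def2-TZVP//B3LYP-D3(BJ)/def2-SVP in the gas phase. The last entry is a -70.2 kcal/mol reaction energy between the separate, relaxed molecules of the two sides, in electronic energy at ωB97X-D/def2-TZVP//B3LYP-D3(BJ)/def2-SVP in the gas phase.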